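How high is the barrier of the step `CO[C:7]1=[C:8](OC(C)=O)[CH2:3][N:1]=[N:6][CH2:5]1>>CO[C:7]([C:8](OC(C)=O)=[CH2:3])=[CH2:5].[N:1]#[N:6]`, and what does that number depend on? The reactant is a six-membered ring. The ring carries a methoxy group on C7 and an acetoxy group on C8, and these two carbons are joined by the ring's carbon-carbon double bond. The methylene carbons C3 and C5 stand next to them and carry only hydrogen. C3 is bonded to N1, C5 is bonded to N6, and N1 and N6 are joined by a double bond. From the two sides of the reaction, C3-N1 and C5-N6 break, C3-C8 and C7-C5 rise to double bonds, C8-C7 drops to a single bond, and N6-N1 rises to a triple bond.

As drawn, from left to right, this step is a retro-Diels-Alder loss of dinitrogen from a 3,6-dihydropyridazine to a diene.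

The forecaster reasoned that the new triple bond and the conjugated diene would be worth far more than the bonds given up. The step should therefore run strongly downhill. The forecaster reasoned that the barrier should be kept down because the azo unit would already be a partly formed leaving fragment. It thought that the methoxy and acetoxy groups should feed electron density into the developing diene and lower the barrier a little.

For the numbers, energies are given in electronic energy at ωB97M-V/def2-TZVP//B3LYP-D3(BJ)/def2-SVP in the gas phase, unless something else is named, and a barrier is counted from the reactant at its lowest located minimum. The calculation finds a barrier of 13.7 kcal/mol in electronic energy above the reactant at its lowest located minimum at ωB97M-V/def2-TZVP//B3LYP-D3(BJ)/def2-SVP in the gas phase. On the height of this saddle point, the blind forecast of 32.0 kcal/mol for the barrier in electronic energy above the reactant at its lowest located minimum at ωB97M-V/def2-TZVP//B3LYP-D3(BJ)/def2-SVP in the gas phase was 18.3 kcal/mol too high.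

That number is one of several for the same saddle point. Zero-point energy comes in next and gives a barrier of 11.8 kcal/mol in electronic energy with zero-point energy above the reactant at its lowest located minimum at ωB97M-V/def2-TZVP//B3LYP-D3(BJ)/def2-SVP in the gas phase. The enthalpy of activation is the enthalpy of the saddle point minus that of the reactant, the heat taken up at constant pressure on the way to the saddle point. Its count comes to a barrier of 11.8 kcal/mol in enthalpy above the reactant at its lowest located minimum at ωB97M-V/def2-TZVP//B3LYP-D3(BJ)/def2-SVP in the gas phase. The free energy brings a barrier of 12.3 kcal/mol in free energy (harmonic, 1 atm) above the reactant at its lowest located minimum at ωB97M-V/def2-TZVP//B3LYP-D3(BJ)/def2-SVP in the gas phase. Going from electronic energy to free energy (harmonic, 1 atm) at B3LYP-D3(BJ)/def2-SVP in the gas phase lowers the barrier, counted from the reactant at its lowest located minimum, by 1.3 kcal/mol. The treatment of the low modes gives a barrier of 12.1 kcal/mol in free energy (low modes after Grimme, 1 atm) above the reactant at its lowest located minimum at ωB97M-V/def2-TZVP//B3LYP-D3(BJ)/def2-SVP in the gas phase. The standard state then appears in a barrier of 12.3 kcal/mol in free energy (harmonic, 1 M) above the reactant at its lowest located minimum at ωB97M-V/def2-TZVP//B3LYP-D3(BJ)/def2-SVP in the gas phase and in a barrier of 12.1 kcal/mol in free energy (low modes after Grimme, 1 M) above the reactant at its lowest located minimum at ωB97M-V/def2-TZVP//B3LYP-D3(BJ)/def2-SVP in the gas phase.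

All of these begin from the reactant at its lowest located minimum. The path has a starting point of its own. Counted from there, the calculation has a barrier of 11.7 kcal/mol in electronic energy above the minimum at the reactant end of the path at ωB97M-V/def2-TZVP//B3LYP-D3(BJ)/def2-SVP in the gas phase.

The step leads to the diene `C=C(OC)C(=C)OC(C)=O` and to `N#N`. The path shows a reaction energy in electronic energy between the minima at the two ends of the path at ωB97M-V/def2-TZVP//B3LYP-D3(BJ)/def2-SVP in the gas phase that comes to -43.6 kcal/mol. It also has a reaction energy in electronic energy between the minima at the two ends of the path at B3LYP-D3(BJ)/def2-SVP in the gas phase that comes to -38.8 kcal/mol. The step has a reaction energy in electronic energy between the separate, relaxed molecules of the two sides at ωB97M-V/def2-TZVP//B3LYP-D3(BJ)/def2-SVP in the gas phase that comes to -39.4 kcal/mol. The blind forecast of -45.0 kcal/mol for the reaction energy in electronic energy between the separate, relaxed molecules of the two sides at ωB97M-V/def2-TZVP//B3LYP-D3(BJ)/def2-SVP in the gas phase was 5.6 kcal/mol too low.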